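The bonds that have to be broken in `COC(=O)C[n:8]1[n:5][c:1](C)[o:6][c:3]1=O>>COC(=O)C[N-:8][N+:5]#[C:1]C.O=[C:3]=[O:6]` are C1-O6 and N8-C3; what has to be made is added bond order between atoms already joined, in C1-N5 and C3-O6. As drawn, from left to right, this step is a loss of carbon dioxide from a 1,3,4-oxadiazol-2(3H)-one to a nitrile imine.

The reactant `COC(=O)C[n:8]1[n:5][c:1](C)[o:6][c:3]1=O` is a neutral five-membered ring of N8, N5, C1, O6 and C3, holding two adjacent nitrogens, one ring oxygen and two ring carbons. Going round the ring, N8 is bonded to N5, N5 is drawn with a double bond to C1, C1 is bonded to O6, O6 is bonded to C3, and C3 is bonded back to N8. C1 carries a methyl group. C3 carries an unlabelled carbonyl oxygen, which gives it three bonded heteroatoms: N8, O6 and that oxygen. N5 carries no substituent. N8 carries a methylene group that leads on to a methyl ester group, and no bond in this side chain changes.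

Breaking C1-O6 and N8-C3 opens the ring at two places and divides it into two molecules. One fragment holds C3, O6 and the carbonyl oxygen; the other holds the chain of C1, N5 and N8. In the open-chain product `COC(=O)C[N-:8][N+:5]#[C:1]C`, C1-N5 is drawn as a triple bond, N5 bears a formal positive charge, and N8 bears a formal negative charge and keeps its side chain. In `O=[C:3]=[O:6]`, C3-O6 rises to a double bond, and O6 is now a terminal atom.

Electronic energies in the gas phase, barriers from the reactant at its lowest located minimum; both levels on geometries from B3LYP-D3(BJ)/def2-SVP. The barrier of this step: 53.3 kcal/mol at B3LYP-D3(BJ)/def2-SVP; 50.3 kcal/mol at B3LYP-D3(BJ)/def2-TZVP; the move, -3.0 kcal/mol. For that change the class's median is -2.8 kcal/mol over 35 steps computed alike; eight of ten lie between -3.3 kcal/mol and -2.5 kcal/mol; this step lies inside that span. For a next step of this class computed alike: add the class's median to the barrier at B3LYP-D3(BJ)/def2-SVP and allow for 0.5 kcal/mol: so near the sum came to the barrier at B3LYP-D3(BJ)/def2-TZVP in eight of ten or more of these steps. For this step too the sum came within the allowance: 50.5 kcal/mol, 0.2 kcal/mol from its barrier at B3LYP-D3(BJ)/def2-TZVP.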